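What goes on in `Fc1c(F)c(F)c([C@@H:4]2[CH:7]=[CH:6][CH:3]=[CH:8]2)c(F)c1F>>Fc1c(F)c(F)c([C:4]2=[CH:7][CH:6]=[CH:3][CH2:8]2)c(F)c1F`, and how high is its barrier from one set of surroundings to another?

Good question; start with the drawing. Take the left-hand structure. The ring is five-membered. C4 is its one carbon outside any double bond, and it carries two groups: the hydrogen H4 and the pentafluorophenyl group. Its ring neighbours are C7 and C8. C7 is double-bonded to C6, C8 is double-bonded to C3, and a single bond joins C6 and C3. Each of those four carbons carries one hydrogen of its own.

Now the right-hand structure. The pentafluorophenyl group is still on C4, but H4 has gone: it stands on C8, the ring neighbour of C4, and C8 now carries two hydrogens. C4 has no hydrogen left and has become a double-bond carbon. So one hydrogen has changed carbons, and the ring has kept all its atoms.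

Next, count what that takes. The H4-C8 bond forms and the H4-C4 bond breaks. C8 cannot keep its double bond and take on H4 as well, so C3-C8 drops to a single bond. C4 has lost H4, so C4-C7 rises to a double bond. C7 cannot hold two double bonds, so C7-C6 drops to a single bond, and C6-C3 rises to a double bond. The bonds of the pentafluorophenyl group stay as drawn. That is the whole step, and what remains to ask is what it costs.

Energies are electronic, at B3LYP-D3(BJ)/def2-SVP; the barrier is counted from the minimum at the reactant end of the path; each number in a solvent rests on single points at the gas-phase geometries and is set against the gas phase; 0.5 kcal/mol or less counts as about the same. For the shift of H4 from C4 to C8, the calculation finds a barrier of 23.6 kcal/mol in the gas phase. The pentafluorophenyl group stays on C4 at both ends of this step. For acetonitrile, the conductor-like model lowers the barrier by 0.1 kcal/mol; SMD lowers it by 0.5 kcal/mol: both count as about the same as in the gas phase. For toluene, the conductor-like model leaves the barrier unchanged to the tenth of a kcal/mol; SMD lowers it by 0.4 kcal/mol: both count as about the same as in the gas phase. Between the two solvents in the conductor-like model the barrier differs by 0.1 kcal/mol, which counts as about the same. H4 is the one atom that changes its bonding partner. Charges are IAO charges. The named atoms are H4 and the ring carbons C4, C7, C6, C3 and C8; at them H4-C8 forms, H4-C4 breaks, C4-C7 and C6-C3 rise to double bonds, and C7-C6 and C3-C8 drop to single bonds. At the transition state the named atoms bear 0.20 e more charge, signs aside, than at the reactant end of the path. Of every 100 steps computed alike whose named atoms bear over 0.10 e more charge, signs aside, at the transition state, acetonitrile in the conductor-like model lowers the barrier in 64, leaves it about the same in 20 and raises it in 16: this step is one of the 20 with about the same barrier; in SMD acetonitrile leaves this step's barrier about the same.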